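The reactant `CCCOCC` is an open-chain ether, written with labels as `C[CH2:3][O:2][CH2:4][CH2:7]C`. The oxygen O2 joins two carbon atoms. On one side stands C3, which bears a methyl group and the hydrogen H3. On the other side stands the methylene carbon C4, whose neighbour C7 bears a methyl group and the hydrogen H7. The products are `[CH2:4]=[CH:7]C`, `[H][H]` and `C[CH:3]=[O:2]`, so one molecule falls into three fragments. Reading reactant against products gives the bonds that must change. C7-H7 breaks, C3-H3 breaks and C4-O2 breaks, while H7-H3 forms as a new bond. C7-C4 rises to a double bond in the alkene, and O2-C3 rises to a double bond in the carbonyl product. The six atoms H7, C7, C4, O2, C3 and H3 are the reacting atoms, and at the saddle point they form a ring of six atoms. The saddle point and the minima on both sides of it were optimised at B3LYP-D3(BJ)/def2-SVP in the gas phase; the other levels are single points on those geometries. Three bonds break in one step and hydrogen leaves as a molecule. How high is the climb to such a saddle point? How does the number move when the level is changed while the structures stay as they are? As to convention, barriers are counted from the minimum at the reactant end of the path; unless something else is named they are given in electronic energy, in the gas phase, at B3LYP-D3(BJ)/def2-SVP. The shifts come before the barriers. For the same method with its dispersion term left out, set against B3LYP-D3(BJ)/def2-SVP, B3LYP/def2-SVP//B3LYP-D3(BJ)/def2-SVP moves the barrier, counted from the minimum at the reactant end of the path, by 0.8 kcal/mol, which counts as about the same, both in electronic energy in the gas phase. For the third level, set against B3LYP-D3(BJ)/def2-SVP, ωB97M-V/def2-TZVP//B3LYP-D3(BJ)/def2-SVP raises the barrier, counted from the minimum at the reactant end of the path, by 6.7 kcal/mol, both in electronic energy in the gas phase. The barriers themselves come next, in the same order of levels. At the geometry's own level the calculation gives a barrier of 69.6 kcal/mol in electronic energy above the minimum at the reactant end of the path at B3LYP-D3(BJ)/def2-SVP in the gas phase. The next level gives a barrier of 70.4 kcal/mol in electronic energy above the minimum at the reactant end of the path at B3LYP/def2-SVP//B3LYP-D3(BJ)/def2-SVP in the gas phase. The third level gives a barrier of 76.3 kcal/mol in electronic energy above the minimum at the reactant end of the path at ωB97M-V/def2-TZVP//B3LYP-D3(BJ)/def2-SVP in the gas phase.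

What does the step cost from one end of the path to the other? At the geometry's own level the calculation gives a reaction energy of 34.4 kcal/mol in electronic energy between the minima at the two ends of the path at B3LYP-D3(BJ)/def2-SVP in the gas phase. The next level gives a reaction energy of 32.3 kcal/mol in electronic energy between the minima at the two ends of the path at B3LYP/def2-SVP//B3LYP-D3(BJ)/def2-SVP in the gas phase. The third level gives a reaction energy of 34.2 kcal/mol in electronic energy between the minima at the two ends of the path at ωB97M-V/def2-TZVP//B3LYP-D3(BJ)/def2-SVP in the gas phase.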